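Case A, `[CH2:6](N)[C:4]([NH:1][c:3]1cc(ccc1C(=O)c1ccc2OC(C=Cc2c1)(C)C)OC)=[O:2]`, begins at a methoxy group on a benzene ring; a ketone carbon on that ring links it to another benzene ring fused to a pyran ring, and on the first ring, ortho to the ketone, is C3, which bears N1. This nitrogen holds H1 and the carbonyl carbon C4, and C4 holds O2 and C6, a methylene group carrying an amino group. Case B, `c1(ccc(-c2n[nH:13][c:8]([NH:12][C:14](/[CH:10]=C/c3occc3)=[O:7])n2)cc1)OC`, also begins at a methoxy group on a benzene ring, but that ring leads to a triazole ring, whose carbon C8 bears N12 and stands beside N13, the ring nitrogen with H13. N12 holds H12 and the carbonyl carbon C14, and C14 holds O7 and C10, the start of an alkene that ends at a furan ring. In each the step is a turn around the carbon-nitrogen bond in an N-aryl amide. In both drawings the axis joins a carbonyl carbon to a nitrogen bearing a hydrogen and a ring carbon: C4-N1 with O2, H1 and C3, and C14-N12 with O7, H12 and C8. Both energies and geometries were taken from the neural network potential OrbMol v2. The surroundings of the axis differ: in case A, C3 belongs to a benzene ring and C4 carries a methylene group, whereas in case B, C8 belongs to a triazole ring and C14 carries an alkene carbon. Gas-phase electronic energy is meant, measured from the starting form. The calculation finds a 16.0 kcal/mol barrier for case A and a 21.6 kcal/mol barrier for case B. One starting conformer of each molecule was followed. In the first minimum C3 of case A stands on the side of O2, and in the second minimum H1 does. C4-N1 of case A goes from 1.37 Å in the first minimum to 1.43 Å at the transition state and to 1.38 Å in the second minimum. A turn about C4-C6 of case A comes with the motion, and the second minimum of case A sits 7.9 kcal/mol above the first. The atoms N12, C14, O7, C8 and H12 take the roles that N1, C4, O2, C3 and H1 hold in the path just described. The side of O7 of case B is held by C8 in the first minimum and by H12 in the second minimum. The dihedral angle O7-C14-N12-H12 of case B is about 180° in the first minimum, 74° at the transition state and about 0° in the second minimum, and in the first minimum the dihedral angle O7-C14-N12-C8 of case B is about 0°, at the saddle point -58°, in the second minimum about -170°. At the transition state C14-N12 of case B comes to 1.46 Å; it is 1.37 Å in the first minimum and 1.39 Å in the second minimum. The total of the bond angles around N12 of case B is 360° in the first minimum, about 340° at the saddle and 359° in the second minimum. At the saddle point both groups on N12 of case B lean toward O7, one on each face of the carbonyl plane. C14-C10 of case B is 1.48 Å in the first minimum, 1.47 Å in the transition structure and 1.48 Å in the second minimum. A further atom to follow is H13, on the ring nitrogen beside C8. The distance H13···O7 of case B reads 4.5 Å in the transition structure, against 2.1 Å in the first minimum and 4.8 Å in the second minimum. C8-N12 of case B turns as well on the way, and the departure from flat about C8-N12 of case B goes from about 0° in the first minimum to about 30° in the transition state and to about 35° in the second minimum. Counted from the start, the final form of case B is 8.5 kcal/mol higher. OrbMol v2 aims to copy ωB97M-V in def2-TZVPD. The profile also holds a barrier of 13.1 kcal/mol for the way back of case B. One transition state was computed for each molecule, and more may exist. The comparison takes these computed paths as they stand. Case A passes over a barrier 5.6 kcal/mol lower than that of case B. The methoxy groups, the fused pyran ring and the furan ring all lie away from C4-N1 and C14-N12. These molecules differ in more than the groups beside the axis.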